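We write the two molecules on the board: partner A is `O=C1CC/[N+:2](=[CH:3]\c2ccc(F)cc2)[N-:6]1`, which bears N2, C3 and N6, and partner B is `[CH2:1]=[O:9]`, which bears C1 and O9. We begin with their frontier orbitals. Partner A brings the HOMO of partner A at -5.8 eV at B3LYP-D3(BJ)/def2-SVP and the LUMO of partner A at -2.3 eV at B3LYP-D3(BJ)/def2-SVP. Partner B brings the HOMO of partner B at -7.4 eV at B3LYP-D3(BJ)/def2-SVP and the LUMO of partner B at -1.3 eV at B3LYP-D3(BJ)/def2-SVP. Which pairing of a filled orbital with an empty one has the narrower gap? The gap from the HOMO of partner B to the LUMO of partner A at B3LYP-D3(BJ)/def2-SVP, 5.1 eV, is larger than the gap from the HOMO of partner A to the LUMO of partner B at B3LYP-D3(BJ)/def2-SVP, 4.5 eV.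

Now we draw the step itself: `O=C1CC/[N+:2](=[CH:3]\c2ccc(F)cc2)[N-:6]1.[CH2:1]=[O:9]>>O=C1CC[N:2]2[C@H:3](c3ccc(F)cc3)[CH2:1][O:9][N:6]12`. As drawn, from left to right, this step is a 1,3-dipolar cycloaddition of an azomethine imine to a carbonyl group. This way round is one of two ways in which these two partners could add; calculation alone does not settle which way such partners take in an experiment.

Let us read the structures. Partner A contains a five-membered ring with a carbonyl group. N2 carries the formal positive charge and N6 the formal negative charge, and N6 is bonded to the carbonyl carbon. C3 is double-bonded to N2 and bears a fluorophenyl group. C1 carries two hydrogens and is double-bonded to O9. Two bonds form, C3-C1 and N6-O9. C3-N2 drops to a single bond, and C1-O9 drops to a single bond. The drawn product holds two five-membered rings.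

Before we look at the saddle point, we fix our terms: bond orders are Wiberg bond orders in the IAO basis and charges are IAO charges, at B3LYP-D3(BJ)/def2-SVP. Does one new bond run ahead of the other, and does the path pause at an intermediate?

The calculation gives lengths of 1.75 Å for C3-C1 and 2.13 Å for N6-O9 at the transition state. Against these stand C3-C1 at 1.56 Å at the product end of the path and N6-O9 at 1.57 Å. Which new bond has come further? The bond order of N6-O9 at the transition state, 0.32, is smaller than that of C3-C1, 0.69. C3-C1 has covered 72% of the way to its product bond order at the transition state, and N6-O9 has covered 40% of the way to its product bond order. Along the path N6-O9 lags behind C3-C1. The two drawn double bonds carry a C3-N2 bond order of 1.09 at the transition state and a C1-O9 bond order of 1.34. The saddle point is central, and the path runs in one stage.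

Which partner gives up charge on the way there? Partner A has given up 0.29 e of charge at the transition state, and partner B has taken up 0.29 e of charge at the transition state.

How high is the climb, and where does the step end? We settle the convention: energies are given in electronic energy at ωB97M-V/def2-TZVP//B3LYP-D3(BJ)/def2-SVP in the gas phase and a barrier is counted from the separated molecules, unless something else is named. For the climb we have a barrier that comes to 16.2 kcal/mol in electronic energy above the separated molecules at ωB97M-V/def2-TZVP//B3LYP-D3(BJ)/def2-SVP in the gas phase. The step closes with a reaction energy of 2.3 kcal/mol in electronic energy between the separate, relaxed molecules of the two sides at ωB97M-V/def2-TZVP//B3LYP-D3(BJ)/def2-SVP in the gas phase.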